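Which number is "the barrier" of this reaction, when one saddle point can be quoted in several ways?

Let us start with the ring of six reacting atoms at the transition state, and read it off the drawn reaction, `C/[CH:2]=[CH:4]/[CH:8]=[CH:7]/Cl.COC(=O)C[CH:5]=[O:1]>>COC(=O)C[C@@H:5]1[C@H:7](Cl)[CH:8]=[CH:4][C@H:2](C)[O:1]1`. In the diene `C/[CH:2]=[CH:4]/[CH:8]=[CH:7]/Cl`, C2 carries the methyl group and C7 carries the chlorine, with C4 and C8 between them. In `COC(=O)C[CH:5]=[O:1]`, C5 and O1 are the carbon and the oxygen of the aldehyde group, and the chain on C5 ends in the ester group. Walk round the ring: C2, C4, C8, C7, C5, O1, and back to C2. Two bonds form, C7-C5 and C2-O1. C7-C8, C4-C2 and C5-O1 each drop to a single bond, and C8-C4 rises to a double bond. The step drawn here, read from left to right, is a hetero-Diels-Alder reaction of a diene with a heterodienophile. The transition state has the endo shape.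

How high does this saddle point stand? And what happens to that height each time we change the kind of energy, one term at a time? A barrier needs a convention before it can be a number. The level is ωB97M-V/def2-TZVP//B3LYP-D3(BJ)/def2-SVP in the gas phase, the energies are given in electronic energy and a barrier is counted from the separated molecules, unless something else is named.

Our ladder starts from a barrier that comes to 20.7 kcal/mol in electronic energy above the separated molecules at ωB97M-V/def2-TZVP//B3LYP-D3(BJ)/def2-SVP in the gas phase. What happens once the vibrations enter? Next comes a barrier that comes to 23.0 kcal/mol in electronic energy with zero-point energy above the separated molecules at ωB97M-V/def2-TZVP//B3LYP-D3(BJ)/def2-SVP in the gas phase. The rung above that is a barrier that comes to 21.8 kcal/mol in enthalpy above the separated molecules at ωB97M-V/def2-TZVP//B3LYP-D3(BJ)/def2-SVP in the gas phase. Free energy is the next rung, and here the calculation places a barrier that comes to 37.7 kcal/mol in free energy (harmonic, 1 atm) above the separated molecules at ωB97M-V/def2-TZVP//B3LYP-D3(BJ)/def2-SVP in the gas phase. How much hangs on the low modes? Their treatment after Grimme gives a barrier that comes to 37.9 kcal/mol in free energy (low modes after Grimme, 1 atm) above the separated molecules at ωB97M-V/def2-TZVP//B3LYP-D3(BJ)/def2-SVP in the gas phase.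

The last choice on our ladder is the standard state. A standard state fixes the reference pressure or concentration at which each molecule's free energy is counted. With the other reference, the harmonic treatment gives a barrier that comes to 35.8 kcal/mol in free energy (harmonic, 1 M) above the separated molecules at ωB97M-V/def2-TZVP//B3LYP-D3(BJ)/def2-SVP in the gas phase. The low modes after Grimme, at that same reference, give a barrier that comes to 36.0 kcal/mol in free energy (low modes after Grimme, 1 M) above the separated molecules at ωB97M-V/def2-TZVP//B3LYP-D3(BJ)/def2-SVP in the gas phase.

Each of these numbers belongs to one saddle point, and each is correct for what it counts. So when you quote a barrier, quote its kind of energy along with it. Where does the step lead?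

The step has a reaction energy that comes to -21.2 kcal/mol in electronic energy between the minima at the two ends of the path at ωB97M-V/def2-TZVP//B3LYP-D3(BJ)/def2-SVP in the gas phase. The path shows a reaction energy that comes to -18.0 kcal/mol in electronic energy between the minima at the two ends of the path at B3LYP-D3(BJ)/def2-SVP in the gas phase.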